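`CC[C@@:9]1(C2CCC2)[CH2:7][C:3](=O)[O:5]1`

C9 carries an ethyl group and a cyclobutyl group beside its two ring bonds, one to O5 and one to C7. C7 is a methylene group between C9 and the carbonyl carbon C3, and C3 closes the four-membered ring through O5.

The step as drawn is `CC[C@@:9]1(C2CCC2)[CH2:7][C:3](=O)[O:5]1>>CC[C:9](C1CCC1)=[O:5].O=[C:3]=[CH2:7]`.

The step drawn here, read from left to right, is a [2+2] cycloreversion of a beta-lactone to a ketene and a carbonyl compound.

Which bonds have to change? C7-C9 and O5-C3 break, while C7-C3 rises to a double bond and C9-O5 rises to a double bond.

How high should the barrier be, and on which side should the reaction energy fall? The forecaster reasoned that two strong sigma bonds would be traded for two weaker pi bonds. The forecaster thought that one of them would be the poor carbon-carbon pi bond of the ketene. Opening the four-membered ring should repay only part of that cost, so the reaction was expected to be uphill, moderated by the stable dialkyl ketone. The forecaster pictured positive character building at C9 in the transition structure. The two alkyl groups on C9 should support that charge and ease the barrier, and the forecaster expected the unsubstituted C7 to offer no such help.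

What follows is electronic energy at ωB97M-V/def2-TZVP on geometries from B3LYP-D3(BJ)/def2-SVP in the gas phase wherever nothing else is named, with each barrier counted from the reactant at its lowest located minimum.

How high is the saddle point? The calculation gives a 55.1 kcal/mol barrier in electronic energy above the reactant at its lowest located minimum at ωB97M-V/def2-TZVP//B3LYP-D3(BJ)/def2-SVP in the gas phase. The blind forecast of 46.0 kcal/mol for the barrier in electronic energy above the reactant at its lowest located minimum at ωB97M-V/def2-TZVP//B3LYP-D3(BJ)/def2-SVP in the gas phase was 9.1 kcal/mol too low.

What does the same saddle point look like in the other kinds of energy? The first correction is the zero-point energy. The step then shows a 52.1 kcal/mol barrier in electronic energy with zero-point energy above the reactant at its lowest located minimum at ωB97M-V/def2-TZVP//B3LYP-D3(BJ)/def2-SVP in the gas phase. Next comes enthalpy. Here the figure is a 52.6 kcal/mol barrier in enthalpy above the reactant at its lowest located minimum at ωB97M-V/def2-TZVP//B3LYP-D3(BJ)/def2-SVP in the gas phase. Free energy is the next question. This saddle point has a 51.2 kcal/mol barrier in free energy (harmonic, 1 atm) above the reactant at its lowest located minimum at ωB97M-V/def2-TZVP//B3LYP-D3(BJ)/def2-SVP in the gas phase. The low modes can be handled in another way. That treatment leaves a 51.5 kcal/mol barrier in free energy (low modes after Grimme, 1 atm) above the reactant at its lowest located minimum at ωB97M-V/def2-TZVP//B3LYP-D3(BJ)/def2-SVP in the gas phase.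

One choice remains. The standard state says at which concentration or pressure of each species a free energy is quoted; for a dissolved species that is a fixed molar concentration. The harmonic treatment there yields a 51.2 kcal/mol barrier in free energy (harmonic, 1 M) above the reactant at its lowest located minimum at ωB97M-V/def2-TZVP//B3LYP-D3(BJ)/def2-SVP in the gas phase. The low-mode treatment there yields a 51.5 kcal/mol barrier in free energy (low modes after Grimme, 1 M) above the reactant at its lowest located minimum at ωB97M-V/def2-TZVP//B3LYP-D3(BJ)/def2-SVP in the gas phase.

Where does the step lead? The two ends of the path differ by a 24.6 kcal/mol reaction energy in electronic energy between the minima at the two ends of the path at ωB97M-V/def2-TZVP//B3LYP-D3(BJ)/def2-SVP in the gas phase. The same two ends also carry a 21.8 kcal/mol reaction energy in electronic energy between the minima at the two ends of the path at B3LYP-D3(BJ)/def2-SVP in the gas phase. The ketene and the ketone can also be taken apart from each other. That comparison comes to a 29.7 kcal/mol reaction energy in electronic energy between the separate, relaxed molecules of the two sides at ωB97M-V/def2-TZVP//B3LYP-D3(BJ)/def2-SVP in the gas phase. The blind forecast of 22.0 kcal/mol for the reaction energy in electronic energy between the separate, relaxed molecules of the two sides at ωB97M-V/def2-TZVP//B3LYP-D3(BJ)/def2-SVP in the gas phase was 7.7 kcal/mol too low.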